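The question is which bonds change in `C[C:5](=O)[C@H:4]1[CH2:3][C@H:6]1C>>C[C:5](=O)[C@H:6](C)[CH:4]=[CH2:3]`, and how high the barrier of this step is. At the saddle point the reacting atoms C3, C4, C5 and C6 form a ring of four atoms. A class here gathers steps in which the same bonds change; in this step a carbon-carbon bond forms, two carbon-carbon bonds break and a carbon-carbon single bond becomes a double bond; its fellow members are steps that start from one molecule, from two public data sets, recomputed here. The sorting looks at the changing bonds and at which of them share an atom, at nothing beyond in the molecule; the members hold up to 10 non-hydrogen atoms. The reactant is a ketone and a cyclopropane, and its three-membered ring consists of C3, C4 and C6. C3 is the methylene carbon of that ring and carries two hydrogens. C4 carries one hydrogen and the acetyl group, whose carbonyl carbon is C5; besides its oxygen, C5 bears a methyl group. C6 carries one hydrogen and a methyl group of its own, and C4 and C6 are both drawn as stereocentres with a defined configuration. In the step C4-C5 breaks and C6-C5 forms, which gives the acetyl group a new seat on C6. C6-C3 breaks, which opens the three-membered ring, and C4-C3 rises to a double bond. The product is an open-chain ketone with a new terminal vinyl group made of C4 and C3, and C6 now bears that vinyl group, the acetyl group, a methyl group and one hydrogen as its one stereocentre. Both barriers count from the minimum at the reactant end of the path, at B3LYP-D3(BJ)/def2-SVP in the gas phase, with geometries and harmonic frequencies of that level; in this class one molecule passes through the saddle point. No vibration is ever at rest; what all of them keep at absolute zero is the zero-point energy, and its change enters the barrier. This step's barrier: 83.9 kcal/mol in electronic energy, 81.1 kcal/mol with zero-point energy; the correction is -2.8 kcal/mol. 406 steps of the class are counted: their median correction is -2.8 kcal/mol, and four of five run from -3.8 kcal/mol to -2.0 kcal/mol; this step's correction lies inside that range. On a further step of the class take 2.8 kcal/mol off the electronic barrier and keep a margin of 1.0 kcal/mol: that held in at least four of five counted steps. Checked on this step itself: 81.1 kcal/mol from the rule, 81.1 kcal/mol from the calculation, a distance of 0.0 kcal/mol, inside the margin.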